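`CCC(=O)[C@:4]1(CC)[CH2:2][C:3](=O)[O:6]1`

Start with what hangs on the ring. C4 carries an ethyl group and a propanoyl group, and its other two neighbours are the ring oxygen O6 and the ring methylene C2. Those are four different groups, so C4 is a stereocentre, and the propanoyl carbonyl carbon is bonded straight to it. C2 is a plain methylene between C4 and the carbonyl carbon C3. C3 bears its own carbonyl oxygen and is also bonded to O6, and O6 links back to C4.

The step as drawn: `CCC(=O)[C@:4]1(CC)[CH2:2][C:3](=O)[O:6]1>>CCC(=O)[C:4](CC)=[CH2:2].O=[C:3]=[O:6]`.

The reactant is a four-membered lactone. Walking round the ring gives C4, C2, C3, O6 and back to C4, which makes four edges. On the right of the arrow stand two molecules: carbon dioxide, and a ketone with a terminal methylene on the carbon next to its carbonyl. Now follow the atoms across. C3 and O6 leave with the carbonyl oxygen of C3 as carbon dioxide, while C2 and C4 stay with the ethyl and propanoyl groups.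

So the ring comes apart across two opposite edges. C2-C3 breaks and C4-O6 breaks. The other two edges each pick up a bond: C2-C4 rises to a double bond, and O6-C3 rises to a double bond. C3 ends up bonded to oxygen alone. O6 starts with single bonds to two carbons and finishes double-bonded to C3. C4 is no stereocentre in the product, where it carries the double bond, the ethyl group and the propanoyl group. No hydrogen changes place: C2 has two hydrogens on both sides of the arrow and ends as the terminal methylene. The ethyl group and the propanoyl group keep all their own bonds, and the alkene now stands directly beside the ketone carbonyl. No formal charge appears anywhere as drawn. One molecule goes in, two come out.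

How high is the pass for pulling this ring apart?

No structure was relaxed in a solvent: each number there rests on single points at the gas-phase geometries and is set against the gas phase; energies are electronic, at B3LYP-D3(BJ)/def2-SVP, the barrier counted from the minimum at the reactant end of the path; 0.5 kcal/mol or less counts as about the same.

The calculation finds a barrier of 34.7 kcal/mol in the gas phase.

For acetonitrile, the conductor-like model lowers the barrier by 1.3 kcal/mol; SMD lowers it by 1.2 kcal/mol.

For toluene, the conductor-like model lowers the barrier by 0.6 kcal/mol; SMD lowers it by 0.4 kcal/mol: the second counts as about the same as in the gas phase.

Acetonitrile leaves the barrier 0.7 kcal/mol below where toluene leaves it, both in the conductor-like model.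

Charges are IAO charges.

The labelled atoms are the four ring atoms of the reactant as drawn, C2, C3, C4 and O6, and the bonds changing at them are C2-C3 and C4-O6, which break, and C2-C4 and O6-C3, which rise to double bonds.

At the transition state the labelled atoms bear 0.28 e more charge, signs aside, than at the reactant end of the path.

In every 100 steps computed alike whose labelled atoms bear over 0.10 e more charge, signs aside, at the transition state, acetonitrile in the conductor-like model lowers the barrier in 64, raises it in 16 and leaves it about the same in 20: this step belongs to the 64 with the lower barrier; in SMD acetonitrile lowers this step's barrier.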